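In `O=[C:5]=[CH:1]/[CH:4]=[C:2](/c1ccc(F)cc1)[CH:7]=[CH2:6]>>O=[C:5]1[CH2:6][CH:7]=[C:2](c2ccc(F)cc2)[CH:4]=[CH:1]1` the one bond to be made is C5-C6, and no bond is broken outright; the other changes are changes of bond order. The step drawn here, read from left to right, is a six-electron ring closure of a dienylketene to a cyclohexa-2,4-dienone. The reactant `[CH2:6]=[CH:7]/[C:2](=[CH:4]\[CH:1]=[C:5]=O)c1ccc(F)cc1` has a ketene unit at one end of its open chain: C5 is doubly bonded to oxygen and doubly bonded to C1, which bears one hydrogen. C1 is singly bonded to C4, and C4 is doubly bonded to C2. C2 bears the para-fluorophenyl group and a vinyl group, whose inner carbon C7 bears one hydrogen and whose methylene end is C6. The new bond joins the ketene carbon C5 to this methylene end. In the product `O=[C:5]1[CH:1]=[CH:4][C:2](c2ccc(F)cc2)=[CH:7][CH2:6]1` a six-membered carbon ring is new, with C5 as its ketone carbon and C6 as its methylene carbon. C5-C1 drops to a single bond, C1-C4 rises to a double bond, C4-C2 drops to a single bond, C2-C7 rises to a double bond, and C7-C6 drops to a single bond. Electronic energies in the gas phase, barriers from the minimum at the reactant end of the path; both levels on geometries from B3LYP-D3(BJ)/def2-SVP. Between B3LYP-D3(BJ)/def2-SVP and B3LYP-D3(BJ)/def2-TZVP this step's barrier moves by +1.0 kcal/mol: from 6.8 kcal/mol to 7.8 kcal/mol. In its class, 62 steps computed alike, the same change comes to +1.0 kcal/mol in the median and to between +0.8 kcal/mol and +1.2 kcal/mol in eight of ten: this step lies inside that span. The barrier at B3LYP-D3(BJ)/def2-TZVP of a next step computed alike is estimated by its barrier at B3LYP-D3(BJ)/def2-SVP with the class's median added, give or take 0.2 kcal/mol: of the steps counted, eight of ten or more bear that out. Taken as it is, this step's barrier at B3LYP-D3(BJ)/def2-SVP misses the one at B3LYP-D3(BJ)/def2-TZVP by 1.0 kcal/mol; adding the median gives 7.8 kcal/mol and leaves 0.0 kcal/mol: within the allowance. This step belongs to the 62 steps counted.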